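`NC(=O)[c:7]1o[n:4][c:1](O)[cH:2]1`

The atoms where the bonding changes close a ring of three at the saddle point, and C7 and N4 are two of them. In the starting material `NC(=O)[c:7]1o[n:4][c:1](O)[cH:2]1` these two atoms sit on either side of the ring oxygen of a five-membered ring and have no bond to each other. C7 carries the carboxamide group, C1 carries the hydroxyl group, and C2 lies between C1 and C7 with its one hydrogen.

In the product `NC(=O)[C:7]12O[N:4]1[C:1](O)=[CH:2]2` the new bond C7-N4 forms across the ring. As drawn, this leaves a three-membered ring of carbon, nitrogen and oxygen joined along the new bond to a four-membered ring. The double bonds move as well. C7-C2 drops to a single bond, C1-C2 rises to a double bond, and C1-N4 drops to a single bond.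

For a chemist planning around this heterocycle, two things are open. How high is the climb to the saddle point, and how does that number move when the same structures are evaluated at another level?

A word on the bookkeeping comes next: barriers are counted from the minimum at the reactant end of the path; unless something else is named they are given in electronic energy, in the gas phase, at B3LYP-D3(BJ)/def2-SVP. At the level of the geometry itself, the calculation finds a barrier in electronic energy above the minimum at the reactant end of the path at B3LYP-D3(BJ)/def2-SVP in the gas phase that comes to 96.1 kcal/mol. The energy of the bicyclic product relative to the starting ring is a reaction energy in electronic energy between the minima at the two ends of the path at B3LYP-D3(BJ)/def2-SVP in the gas phase that comes to 74.1 kcal/mol.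

Now the other levels. The next one yields a barrier in electronic energy above the minimum at the reactant end of the path at M06-2X/def2-TZVP//B3LYP-D3(BJ)/def2-SVP in the gas phase that comes to 94.0 kcal/mol. Set against the starting value, going from B3LYP-D3(BJ)/def2-SVP to M06-2X/def2-TZVP//B3LYP-D3(BJ)/def2-SVP, in electronic energy in the gas phase, lowers the barrier, counted from the minimum at the reactant end of the path, by 2.1 kcal/mol. For the step as a whole it returns a reaction energy in electronic energy between the minima at the two ends of the path at M06-2X/def2-TZVP//B3LYP-D3(BJ)/def2-SVP in the gas phase that comes to 68.8 kcal/mol.

The remaining level has a barrier in electronic energy above the minimum at the reactant end of the path at ωB97M-V/def2-TZVP//B3LYP-D3(BJ)/def2-SVP in the gas phase that comes to 92.4 kcal/mol. Its product end comes with a reaction energy in electronic energy between the minima at the two ends of the path at ωB97M-V/def2-TZVP//B3LYP-D3(BJ)/def2-SVP in the gas phase that comes to 68.6 kcal/mol. As for the shift, going from B3LYP-D3(BJ)/def2-SVP to ωB97M-V/def2-TZVP//B3LYP-D3(BJ)/def2-SVP, in electronic energy in the gas phase, lowers the barrier, counted from the minimum at the reactant end of the path, by 3.7 kcal/mol.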